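Look first at the groups on the reacting atoms in the reaction as drawn: `CC(=O)[N-:3][N+:1](C)=[CH2:4].C[CH:2]=[CH2:7]>>CC(=O)[N:3]1[N:1](C)[CH2:4][CH2:7][C@H:2]1C`. The step drawn here, read from left to right, is a 1,3-dipolar cycloaddition of an azomethine imine to an alkene. What sits at each end of the azomethine imine? N3 carries the negative formal charge and an acetyl group, bonded through its carbonyl carbon. Its neighbour N1 carries the positive formal charge and a methyl group, and it is double-bonded to C4, a methylene end. And the partner? Propene brings the double bond C7-C2: C2 bears a methyl group and one hydrogen, while C7 is a methylene end with two hydrogens. Now, which bonds change, and between which atoms? C4-C7 forms, joining the two methylene ends. N3-C2 forms, and a ring closes. C4-N1 drops to a single bond, and C7-C2 drops to a single bond. What do you have in the product? You have a neutral ring of five atoms, and C2 is drawn as a stereocentre with one configuration. The barriers told here are electronic energies, all at B3LYP-D3(BJ)/def2-SVP; every barrier is taken from the separated molecules; the geometries are those optimised in the gas phase, and a solvent model enters by single-point energies on them. In the gas phase this step's barrier is 5.7 kcal/mol; in a conductor-like polarizable continuum model of acetonitrile it is 7.5 kcal/mol; the shift with the change of medium is +1.8 kcal/mol. Taking the 221 counted steps of the class together, the shift of the barrier has +3.0 kcal/mol as its median and +1.4 kcal/mol to +5.1 kcal/mol as the span of eight in ten; this step belongs to those counted and lies within that span. If a further step of this class is in question, its barrier in the gas phase plus 3.0 kcal/mol stands for the one in the conductor-like model of acetonitrile, in most cases within 2.1 kcal/mol, the span's greatest distance from the median; that margin is on the change of medium alone; with 2.1 kcal/mol of margin on 3.0 kcal/mol, eight cases of ten share the sign of the shift, while its size runs from +1.4 kcal/mol to +5.1 kcal/mol. On the present step 5.7 kcal/mol plus 3.0 kcal/mol comes out at 8.7 kcal/mol; computed in the conductor-like model of acetonitrile, the barrier is 7.5 kcal/mol, so that 1.2 kcal/mol lies between the two, inside the margin; had nothing been added, 1.8 kcal/mol would lie between the two.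

How often such an estimate holds was counted on some computed cases of the class; for further cases it may hold less often.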